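Student: Which bonds have to be made and broken in `N[CH:6]([CH:4]=[CH2:9])[CH2:3][NH2:2]>>[NH:2]=[CH2:3].N/[CH:6]=[CH:4]\[CH3:9]`?

Tutor: C9-H2 has to be made, and H2-N2 and C6-C3 have to be broken. A class here gathers steps in which the same bonds change; in this step a carbon-hydrogen bond forms, a carbon-carbon bond breaks, a hydrogen-nitrogen bond breaks, a carbon-carbon single bond becomes a double bond, a carbon-nitrogen single bond becomes a double bond and a carbon-carbon double bond becomes a single bond; its fellow members are steps that start from one molecule, from two public data sets, recomputed here. The sorting looks at the changing bonds and at which of them share an atom, at nothing beyond in the molecule; the members hold up to 10 non-hydrogen atoms.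

The reactant `[CH2:9]=[CH:4][CH:6](N)[CH2:3][NH2:2]` is one open chain of four carbons. C9 is its methylene end, double-bonded to C4. C4 bears one hydrogen and is bonded to C6. C6 bears one hydrogen and an amino group, and it is bonded to C3. C3 is a methylene carbon that carries the second amino group, whose nitrogen is N2. H2 is one of the two hydrogens on N2. The ring of the reacting atoms at the saddle point holds six atoms: H2, N2, C3, C6, C4 and C9. C3-N2 rises to a double bond, which gives one product, `[CH2:3]=[NH:2]`, where N2 bears one hydrogen and C3 bears two. C6-C4 rises to a double bond and C9-C4 drops to a single bond, which gives the other product, `[CH3:9]/[CH:4]=[CH:6]\N`: C6 bears the amino group, and C9, now holding the former H2, is a methyl group.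

Both barriers count from the minimum at the reactant end of the path, at B3LYP-D3(BJ)/def2-SVP in the gas phase, with geometries and harmonic frequencies of that level; in this class one molecule passes through the saddle point. Vibrations keep half a quantum each even at absolute zero: the zero-point energy; its change on the way to the saddle point goes into the barrier. -4.5 kcal/mol: that is the correction of this step, whose barrier is 42.9 kcal/mol in electronic energy and 38.4 kcal/mol with zero-point energy. In the 44 steps counted for this class the median correction is -4.6 kcal/mol, four in five from -5.4 kcal/mol to -3.5 kcal/mol; this step's correction lies inside that range. Taking 4.6 kcal/mol off the electronic barrier of each of these steps gave the one with zero-point energy to within 1.1 kcal/mol in at least four cases in five: the margin to keep. Checked on this step itself: 38.3 kcal/mol from the rule, 38.4 kcal/mol from the calculation, a distance of 0.1 kcal/mol, inside the margin. B3LYP-D3(BJ)/def2-SVP puts this step's electronic barrier too low: on the same geometries ωB97M-V/def2-TZVP gives 53.1 kcal/mol.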